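Start with what you can read off the drawing: `Fc1c(F)c(F)c(/[CH:5]=[CH:9]/[O:6][CH2:4][CH:7]=[CH2:2])c(F)c1F>>Fc1c(F)c(F)c([C@H:5]([CH2:2][CH:7]=[CH2:4])[CH:9]=[O:6])c(F)c1F`. What sits on the reacting atoms? C5 carries a benzene ring with five fluorine atoms, and it is joined by a double bond to C9. C9 bears O6, and O6 leads to the methylene carbon C4. Next to C4 stands C7, and C7 is joined by a double bond to the methylene end C2.

Which bonds have to change? C5-C2 forms and O6-C4 breaks. On the way to the drawn product, C9-O6 rises to a double bond, C4-C7 rises to a double bond, C5-C9 drops to a single bond and C7-C2 drops to a single bond. The step drawn here, read from left to right, is a Claisen-type [3,3]-sigmatropic rearrangement of an allyl vinyl or allyl aryl ether, sulfide or amine. At the saddle point the reacting atoms form a ring of six atoms, a chair.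

That saddle point and the minima on both sides were optimised at B3LYP-D3(BJ)/def2-SVP, and each other level you meet today is a single point on those structures. How high is the barrier, then, and how far does the number differ from level to level?

One convention comes ahead of any energy: unless something else is named, an energy here is an electronic energy at B3LYP-D3(BJ)/def2-SVP in the gas phase and a barrier is counted from the reactant at its lowest located minimum. At the geometry's own level, the step has a barrier of 27.6 kcal/mol above the reactant at its lowest located minimum, in electronic energy at B3LYP-D3(BJ)/def2-SVP in the gas phase. Now the single points. One of them gives a barrier of 29.3 kcal/mol above the reactant at its lowest located minimum, in electronic energy at B3LYP/6-31G(d)//B3LYP-D3(BJ)/def2-SVP in the gas phase. The next pair shares one functional and differs in basis set. The first of the pair gives a barrier of 30.7 kcal/mol above the reactant at its lowest located minimum, in electronic energy at PBE0-D3(BJ)/def2-SVP//B3LYP-D3(BJ)/def2-SVP in the gas phase. The second gives a barrier of 29.2 kcal/mol above the reactant at its lowest located minimum, in electronic energy at PBE0-D3(BJ)/def2-TZVP//B3LYP-D3(BJ)/def2-SVP in the gas phase. Two levels remain. One of them gives a barrier of 33.9 kcal/mol above the reactant at its lowest located minimum, in electronic energy at M06-2X/def2-TZVP//B3LYP-D3(BJ)/def2-SVP in the gas phase. The other gives a barrier of 34.2 kcal/mol above the reactant at its lowest located minimum, in electronic energy at ωB97X-D/def2-SVP//B3LYP-D3(BJ)/def2-SVP in the gas phase.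

What about the two ends of the path? Take the levels in the same order. The geometry's own level gives a reaction energy of -12.2 kcal/mol between the reactant and the product, each at its lowest located minimum, in electronic energy at B3LYP-D3(BJ)/def2-SVP in the gas phase. The next single point gives a reaction energy of -9.6 kcal/mol between the reactant and the product, each at its lowest located minimum, in electronic energy at B3LYP/6-31G(d)//B3LYP-D3(BJ)/def2-SVP in the gas phase. The pair gives a reaction energy of -13.3 kcal/mol between the reactant and the product, each at its lowest located minimum, in electronic energy at PBE0-D3(BJ)/def2-SVP//B3LYP-D3(BJ)/def2-SVP in the gas phase, and then a reaction energy of -12.7 kcal/mol between the reactant and the product, each at its lowest located minimum, in electronic energy at PBE0-D3(BJ)/def2-TZVP//B3LYP-D3(BJ)/def2-SVP in the gas phase. The last two give a reaction energy of -11.1 kcal/mol between the reactant and the product, each at its lowest located minimum, in electronic energy at M06-2X/def2-TZVP//B3LYP-D3(BJ)/def2-SVP in the gas phase, and then a reaction energy of -15.4 kcal/mol between the reactant and the product, each at its lowest located minimum, in electronic energy at ωB97X-D/def2-SVP//B3LYP-D3(BJ)/def2-SVP in the gas phase.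

Back to the barrier: how far does each single point stand from the geometry's own level? Go through them in the same order, and you begin here: with B3LYP-D3(BJ)/def2-SVP as the reference, B3LYP/6-31G(d)//B3LYP-D3(BJ)/def2-SVP gives a barrier, counted from the reactant at its lowest located minimum, that is 1.7 kcal/mol higher, in electronic energy in the gas phase. Turn to the pair. For its first member, with B3LYP-D3(BJ)/def2-SVP as the reference, PBE0-D3(BJ)/def2-SVP//B3LYP-D3(BJ)/def2-SVP gives a barrier, counted from the reactant at its lowest located minimum, that is 3.1 kcal/mol higher, in electronic energy in the gas phase. For its second, with B3LYP-D3(BJ)/def2-SVP as the reference, PBE0-D3(BJ)/def2-TZVP//B3LYP-D3(BJ)/def2-SVP gives a barrier, counted from the reactant at its lowest located minimum, that is 1.6 kcal/mol higher, in electronic energy in the gas phase. That leaves two levels. For one, with B3LYP-D3(BJ)/def2-SVP as the reference, M06-2X/def2-TZVP//B3LYP-D3(BJ)/def2-SVP gives a barrier, counted from the reactant at its lowest located minimum, that is 6.3 kcal/mol higher, in electronic energy in the gas phase. For the other, with B3LYP-D3(BJ)/def2-SVP as the reference, ωB97X-D/def2-SVP//B3LYP-D3(BJ)/def2-SVP gives a barrier, counted from the reactant at its lowest located minimum, that is 6.6 kcal/mol higher, in electronic energy in the gas phase.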